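A: This small ring carries an oxazole ring on one of its carbons: which bonds change when it opens, and what does each reacting atom bear in the product?

B: Let us read off what sits on the reacting atoms, starting from the drawing: `c1coc([C@H:8]2[CH:7]=[CH:4][O:2]2)n1>>c1coc(/[CH:8]=[CH:7]\[CH:4]=[O:2])n1`. The step drawn here, read from left to right, is a four-electron ring opening of a 2H-oxete.

The reactant holds a ring of four atoms, one oxygen and three carbons. O2 is the ring oxygen, and its two neighbours are C4 and C8. C8 is the saturated ring carbon. It bears one hydrogen and the oxazole ring, attached through the oxazole carbon that stands between that ring's oxygen and nitrogen, and it is drawn as a stereocentre. C7 and C4 share the double bond of the small ring, and each of them bears one hydrogen. The oxazole ring is the one substituent on the small ring, and it stands on the carbon shared by the bonds O2-C8 and C7-C8.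

Now take the bonds one at a time. O2-C8 breaks, and this is the one bond that is lost outright. O2-C4 rises to a double bond. C7-C8 rises to a double bond. C4-C7 drops to a single bond. The oxazole ring is drawn alike on the two sides of the arrow, and no new bond joins atoms that were apart in the reactant.

What is new in the product is an open chain: C4 is now an aldehyde carbon, and C8 is no longer a stereocentre, with the oxazole ring and C4 drawn on the same side of the new carbon-carbon double bond.

Counted from the reactant at its lowest located minimum; in this class one molecule passes through the saddle point; all at B3LYP-D3(BJ)/def2-SVP in the gas phase, the geometries and harmonic frequencies too. Added here is the change in zero-point energy, the energy that a molecule's vibrations keep even at absolute zero. In electronic energy 23.3 kcal/mol, with zero-point energy 21.6 kcal/mol: this reaction's correction comes to -1.7 kcal/mol. Over 212 counted reactions of the class: a median of -1.8 kcal/mol, -2.0 kcal/mol to -1.3 kcal/mol for four in five. For a further reaction of the class: its electronic barrier less 1.8 kcal/mol, margin 0.5 kcal/mol: enough in at least four of five counted reactions. Here: 21.5 kcal/mol with the median correction, 21.6 kcal/mol by the calculation: 0.1 kcal/mol apart, inside the margin.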